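Note to self: start from the drawings, before any numbers. The nitrile oxide is `C[C:1]#[N+:6][O-:9]`. A methyl group sits on C1, C1 is triple-bonded to N6, N6 carries the formal plus charge, and O9 at the end of the chain carries the formal minus charge. The nitroalkene is `O=[N+]([O-])/[CH:5]=[CH:7]/C1CC1`. Its double bond is C5-C7. C5 holds the nitro group and one hydrogen, and C7 holds the cyclopropyl group and one hydrogen.

The atoms that take up new bonds are C1 and O9 on one side and C5 and C7 on the other, so they can pair up in two ways. In one pairing C1-C5 forms and O9-C7 forms: `C[C:1]#[N+:6][O-:9].O=[N+]([O-])/[CH:5]=[CH:7]/C1CC1>>C[C:1]1=[N:6][O:9][C@@H:7](C2CC2)[C@@H:5]1[N+](=O)[O-]`. This is the nitro-bearing carbon at carbon path, named for C5 ending up bonded to C1. In the other pairing C1-C7 forms and O9-C5 forms: `C[C:1]#[N+:6][O-:9].O=[N+]([O-])/[CH:5]=[CH:7]/C1CC1>>C[C:1]1=[N:6][O:9][C@H:5]([N+](=O)[O-])[C@H:7]1C1CC1`. This is the nitro-bearing carbon at oxygen path. There C5 ends up bonded to O9 and to the nitro group, and C7 with its cyclopropyl group is bonded to C1. Keep the labels straight here: C1 meets C5 in one product and C7 in the other. Both products hold a five-membered ring made of C1, N6, O9, C5 and C7. In both, C5-C7 drops to a single bond and C1-N6 is drawn double.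

Which pairing should come out ahead from the structures alone? The forecaster reasoned that the decisive interaction would be the filled orbital of the nitrile oxide reaching into the empty orbital of the nitroalkene. It reasoned that the filled orbital would be weighted toward O9 and the empty one toward C7 because the nitro group would pull density from C5. The forecaster thought that the other pairing would bring mismatched overlap and would put two withdrawing substituents on one carbon. The forecaster expected that the path joining O9 to C7 and C1 to C5 would have the lower barrier by a clear margin.

Unless something else is named, an energy here is an electronic energy at ωB97M-V/def2-TZVP on geometries from B3LYP-D3(BJ)/def2-SVP in the gas phase, and a barrier is counted from the separated molecules. On the two barriers, the blind forecast that the nitro-bearing carbon at carbon path would have the lower barrier holds: the barrier in electronic energy above the separated molecules at ωB97M-V/def2-TZVP//B3LYP-D3(BJ)/def2-SVP in the gas phase on the nitro-bearing carbon at carbon path, 10.9 kcal/mol, is lower than that on the nitro-bearing carbon at oxygen path, 14.8 kcal/mol. The blind forecast of 2.5 kcal/mol for the gap by which the nitro-bearing carbon at carbon path would lie below the other, both barriers taken in electronic energy above the separated molecules at ωB97M-V/def2-TZVP//B3LYP-D3(BJ)/def2-SVP in the gas phase, came out 1.4 kcal/mol too small, which counts as a hit. The nitro-bearing carbon at carbon path is favoured over the nitro-bearing carbon at oxygen path, of the paths computed, and the barrier in electronic energy above the separated molecules at ωB97M-V/def2-TZVP//B3LYP-D3(BJ)/def2-SVP in the gas phase of the nitro-bearing carbon at oxygen path lies 3.9 kcal/mol above that of the nitro-bearing carbon at carbon path.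

What do the two saddle points look like? The reacting atoms form a ring of five atoms at each of them, and the two distances to write down are the two forming bonds. For how far those bonds have come, bond orders are Wiberg bond orders in the IAO basis, at B3LYP-D3(BJ)/def2-SVP.

One saddle point shows 2.21 Å for C1-C5 and 2.19 Å for O9-C7 at the transition state of the nitro-bearing carbon at carbon path. There, C1-C5 has made 30% of its change in bond order, and O9-C7 has made 30% of its change in bond order. Put side by side, at the transition state of the nitro-bearing carbon at carbon path, O9-C7 and C1-C5 are about equally far along.

The other saddle point shows 2.10 Å for C1-C7 and 2.29 Å for O9-C5 at the transition state of the nitro-bearing carbon at oxygen path. Here, C1-C7 has made 37% of its change in bond order, and O9-C5 has made 22% of its change in bond order.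

For where the two saddle points sit on their paths, the transition state is early in both paths.

Then the two products, each with its new five-membered ring. Between them, the reaction energy in electronic energy between the separate, relaxed molecules of the two sides at ωB97M-V/def2-TZVP//B3LYP-D3(BJ)/def2-SVP in the gas phase on the nitro-bearing carbon at carbon path, -45.9 kcal/mol, is higher than that on the nitro-bearing carbon at oxygen path, -48.1 kcal/mol.

One more look at the two barriers: the barrier in electronic energy above the separated molecules at B3LYP-D3(BJ)/def2-SVP in the gas phase on the nitro-bearing carbon at oxygen path, 10.4 kcal/mol, is higher than that on the nitro-bearing carbon at carbon path, 6.5 kcal/mol.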